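`Fc1ccccc1S[C:9]([O:8][CH2:1][CH:6]=[CH2:3])=[S:2]`

Start at C9 in the reactant. It has three neighbours: S2 by a double bond, O8 by a single bond, and a further sulfur that bears a benzene ring with a fluorine beside the point of attachment. O8 carries the allyl chain: the methylene C1 on oxygen, then C6, then the terminal methylene C3, joined to C6 by a double bond. S2 and C3 are the two ends of the chain S2, C9, O8, C1, C6, C3.

The reaction as drawn is `Fc1ccccc1S[C:9]([O:8][CH2:1][CH:6]=[CH2:3])=[S:2]>>Fc1ccccc1S[C:9](=[O:8])[S:2][CH2:3][CH:6]=[CH2:1]`. Reading across it, S2-C3 forms and O8-C1 breaks. C9-O8 rises to a double bond and S2-C9 drops to a single bond. C1-C6 rises to a double bond and C6-C3 drops to a single bond. The allyl chain ends up on sulfur through C3, the atom that was its free end.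

The step drawn here, read from left to right, is a concerted [3,3] rearrangement of an O-allylic thiono compound to the S-allylic thiolo compound.

The reacting atoms form a ring of six atoms at the saddle point, with the shape of a boat. How high does that saddle point stand? From where is the height counted? Does the figure move with the method used for the energy, and with a surrounding medium?

A first height needs a convention: barriers are counted from the reactant at its lowest located minimum; unless something else is named they are given in electronic energy, in the gas phase, at ωB97M-V/def2-TZVP//B3LYP-D3(BJ)/def2-SVP. The calculation finds a barrier above the reactant at its lowest located minimum, in electronic energy at ωB97M-V/def2-TZVP//B3LYP-D3(BJ)/def2-SVP in the gas phase that comes to 29.6 kcal/mol.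

Does the count change if it starts at the minimum that the path itself reaches on the reactant side? Counted from there, the saddle point stands at a barrier above the minimum at the reactant end of the path, in electronic energy at ωB97M-V/def2-TZVP//B3LYP-D3(BJ)/def2-SVP in the gas phase that comes to 29.2 kcal/mol.

Next comes the energy method: what does each level give for one and the same saddle point? With the saddle point and the minima on both sides kept as optimised at B3LYP-D3(BJ)/def2-SVP, the barrier in electronic energy above the reactant at its lowest located minimum in the gas phase comes to 24.4 kcal/mol at B3LYP-D3(BJ)/def2-SVP, 29.4 kcal/mol at M06-2X/6-311+G(d,p), 27.8 kcal/mol at PBE0-D3(BJ)/def2-SVP, 29.9 kcal/mol at ωB97X-D/def2-TZVP and 29.6 kcal/mol at ωB97M-V/def2-TZVP.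

How far does each one lie from the level of the geometry? Taking them one at a time, with B3LYP-D3(BJ)/def2-SVP as the reference, M06-2X/6-311+G(d,p)//B3LYP-D3(BJ)/def2-SVP gives a barrier, counted from the reactant at its lowest located minimum, that is 5.0 kcal/mol higher, in electronic energy in the gas phase. Next, with B3LYP-D3(BJ)/def2-SVP as the reference, PBE0-D3(BJ)/def2-SVP//B3LYP-D3(BJ)/def2-SVP gives a barrier, counted from the reactant at its lowest located minimum, that is 3.4 kcal/mol higher, in electronic energy in the gas phase. Then, with B3LYP-D3(BJ)/def2-SVP as the reference, ωB97X-D/def2-TZVP//B3LYP-D3(BJ)/def2-SVP gives a barrier, counted from the reactant at its lowest located minimum, that is 5.5 kcal/mol higher, in electronic energy in the gas phase.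

Last comes the medium: what happens when a continuum surrounds the molecule? Going from the gas phase to a conductor-like polarizable continuum model of acetonitrile at B3LYP-D3(BJ)/def2-SVP, in electronic energy, lowers the barrier, counted from the reactant at its lowest located minimum, by 1.4 kcal/mol. With the second model, going from the gas phase to the SMD (solvation model based on density) continuum model of acetonitrile at B3LYP-D3(BJ)/def2-SVP, in electronic energy, lowers the barrier, counted from the reactant at its lowest located minimum, by 1.4 kcal/mol. Turning to the other solvent, going from the gas phase to a conductor-like polarizable continuum model of toluene at B3LYP-D3(BJ)/def2-SVP, in electronic energy, moves the barrier, counted from the reactant at its lowest located minimum, by 0.7 kcal/mol, which counts as about the same. With its second model, going from the gas phase to the SMD (solvation model based on density) continuum model of toluene at B3LYP-D3(BJ)/def2-SVP, in electronic energy, moves the barrier, counted from the reactant at its lowest located minimum, by 0.8 kcal/mol, which counts as about the same.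

Where does the step lead? The step has a -14.8 kcal/mol reaction energy between the minima at the two ends of the path, in electronic energy at ωB97M-V/def2-TZVP//B3LYP-D3(BJ)/def2-SVP in the gas phase. The calculation also has a -13.7 kcal/mol reaction energy between the minima at the two ends of the path, in electronic energy at B3LYP-D3(BJ)/def2-SVP in the gas phase.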